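`C[C:1](C)=[S+:3][O-:2].O=C/[CH:9]=[CH:5]/C(F)(F)F`

Five reacting atoms, C1, S3, O2, C9 and C5, form the ring at the saddle point of `C[C:1](C)=[S+:3][O-:2].O=C/[CH:9]=[CH:5]/C(F)(F)F>>C[C:1]1(C)[S:3][O:2][C@H:9](C=O)[C@H:5]1C(F)(F)F`. The step drawn here, read from left to right, is a 1,3-dipolar cycloaddition of a sulfine (a thiocarbonyl oxide) to an alkene. Look at the partners as drawn. C1 carries two methyl groups and is double-bonded to S3, and S3 holds O2, which bears the negative charge. In the alkene, C9 bears the aldehyde group and C5 bears the trifluoromethyl group. Two bonds form, C1-C5 and O2-C9. C1-S3 drops to a single bond, and C5-C9 drops to a single bond. The product is a ring of five atoms with sulfur and oxygen as neighbours.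

The saddle point, which is exo and has the aldehyde carbonyl s-cis to the C5-C9 bond, and the minima on both sides were optimised at B3LYP-D3(BJ)/def2-SVP. Every other level here is a single point on those geometries. A barrier is the number I look at when I plan a reaction, and I like to know what level it was taken at. So, for this one saddle point: how high is the barrier, what is the reaction energy, and how far do those two numbers differ from level to level?

The level is B3LYP-D3(BJ)/def2-SVP in the gas phase and the energies are given in electronic energy, unless something else is named; a barrier is counted from the separated molecules. The calculation gives a barrier of 6.9 kcal/mol in electronic energy above the separated molecules at B3LYP-D3(BJ)/def2-SVP in the gas phase. For the whole step it has a -38.7 kcal/mol reaction energy in electronic energy between the separate, relaxed molecules of the two sides at B3LYP-D3(BJ)/def2-SVP in the gas phase.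

Now the single points. Here the saddle point stands at a barrier of 18.7 kcal/mol in electronic energy above the separated molecules at B3LYP/6-31G(d)//B3LYP-D3(BJ)/def2-SVP in the gas phase. Set against B3LYP-D3(BJ)/def2-SVP, B3LYP/6-31G(d)//B3LYP-D3(BJ)/def2-SVP raises the barrier, counted from the separated molecules, by 11.8 kcal/mol, both in electronic energy in the gas phase. The whole step comes out with a -27.1 kcal/mol reaction energy in electronic energy between the separate, relaxed molecules of the two sides at B3LYP/6-31G(d)//B3LYP-D3(BJ)/def2-SVP in the gas phase.

One more single point on the same structures remains. The saddle point now stands at a barrier of 18.7 kcal/mol in electronic energy above the separated molecules at B3LYP-D3(BJ)/def2-TZVP//B3LYP-D3(BJ)/def2-SVP in the gas phase. Set against B3LYP-D3(BJ)/def2-SVP, B3LYP-D3(BJ)/def2-TZVP//B3LYP-D3(BJ)/def2-SVP raises the barrier, counted from the separated molecules, by 11.8 kcal/mol, both in electronic energy in the gas phase. For the whole step, the calculation has a -18.8 kcal/mol reaction energy in electronic energy between the separate, relaxed molecules of the two sides at B3LYP-D3(BJ)/def2-TZVP//B3LYP-D3(BJ)/def2-SVP in the gas phase. Outside that comparison, ωB97M-V/def2-TZVP, which benchmarks usually find more accurate, gives this step a barrier of 19.7 kcal/mol and a reaction energy of -31.4 kcal/mol on the same geometries.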